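`Br[C:9]([CH:5]=[CH2:3])=[CH2:2].COC(=O)[C:1](Cl)=[CH2:8]`

The ring of atoms in which the bonds change has six members: C1, C2, C9, C5, C3 and C8. Four of them come from one molecule and two from the other, and the transition state that joins them is endo, with the ester carbonyl group s-cis to the C8-C1 double bond. The four-carbon chain belongs to the diene `Br[C:9]([CH:5]=[CH2:3])=[CH2:2]`, a butadiene with bromine on an inner carbon. It runs from the methylene end C2 through C9, which carries the bromine, and through C5, which carries one hydrogen, to the methylene end C3. The other two ring atoms belong to `COC(=O)[C:1](Cl)=[CH2:8]`, the methyl ester of an acrylic acid with chlorine on its alpha carbon. C1 bears both the chlorine and the ester group, and C8 is an unsubstituted methylene end.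

In the reaction, C3-C8 forms and C2-C1 forms, so two new carbon-carbon bonds close the ring. C5-C9 rises to a double bond. C3-C5 drops to a single bond, C9-C2 drops to a single bond, and C8-C1 drops to a single bond. No atom leaves: the product, `COC(=O)[C@@:1]1(Cl)[CH2:2][C:9](Br)=[CH:5][CH2:3][CH2:8]1`, holds every atom of both reactants.

This product is a cyclohexene. C1 is a ring carbon with four different neighbours, namely the chlorine, the ester carbon, C2 and C8, and the structure is drawn with one configuration at this centre. The bromine remains on C9, a ring alkene carbon, and C5 keeps its one hydrogen. C2, C3 and C8 are ring methylene groups. C2 stands between C1 and C9, so one methylene group separates the carbon bearing chlorine and ester from the carbon bearing bromine. The other way round the ring, C8, C3 and C5 lie between these two carbons. The ester's methoxy group stays outside the ring.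

43 reactions that we have computed ourselves make up a card of this reaction's class: each, as drawn, a Diels-Alder reaction, each with a path that joins its two ends; all of them are computed here along the path that puts the dienophile's carbonyl, cyano or nitro group endo (under the diene, towards its two inner carbons) and places the carbon that bears it 1,3 to the diene's substituted carbon on the new ring, and pair a 2-substituted open-chain diene with a 1,1-disubstituted alkene. Energies are electronic energies at ωB97M-V/def2-TZVP//B3LYP-D3(BJ)/def2-SVP in the gas phase; a barrier counts from the separated molecules. From 14.4 kcal/mol to 19.2 kcal/mol run the middle eight tenths of the card's barriers; the median of all is 16.9 kcal/mol. Tried on its own members, each left out in turn, the median of the others misses the calculated barrier by 1.6 kcal/mol on the mean; 63% of these estimates lie within two kcal/mol. Made without this reaction, the estimate is 16.9 kcal/mol. The calculation gives a barrier of 17.2 kcal/mol. Against the card's middle eight tenths this barrier lies inside the span. The estimate is 0.3 kcal/mol too low; this miss is smaller than the card's mean error, 1.6 kcal/mol. At the saddle point, for C3-C8 eight of ten of the card's reactions have 1.98 Å to 2.11 Å, the card estimates 2.04 Å, and the calculation gives 2.07 Å; for C2-C1 eight of ten of the card's reactions have 2.44 Å to 2.68 Å, the card estimates 2.56 Å, and the calculation gives 2.48 Å. As judged by how far its bonds have changed, the saddle point is early.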